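`CCC[C:2]1=[CH:11][C@H:1]2[CH2:7][CH2:9][C@@H:8]1[C:4](C#N)=[C:5]2C#N`

C1-C7 and C8-C9 are the bonds to look at in the reaction as drawn, `CCC[C:2]1=[CH:11][C@H:1]2[CH2:7][CH2:9][C@@H:8]1[C:4](C#N)=[C:5]2C#N>>CCC[c:2]1[cH:11][cH:1][c:5](C#N)[c:4](C#N)[cH:8]1.[CH2:7]=[CH2:9]`.

The step drawn here, read from left to right, is a retro-Diels-Alder loss of an alkene from a bicyclooctadiene to an arene.

What does the reactant look like? `CCC[C:2]1=[CH:11][C@H:1]2[CH2:7][CH2:9][C@@H:8]1[C:4](C#N)=[C:5]2C#N` has two bridgehead carbons, C1 and C8, each bearing one hydrogen. Three bridges of two carbons each join them. One bridge is C11 and C2, joined by a double bond: C11 carries a hydrogen, C2 carries the propyl group, and C2 stands on C8. Another is C5 and C4, also joined by a double bond: each carries a cyano group, with C5 on C1 and C4 on C8. The third is the saturated pair C7 and C9, two methylene carbons, with C7 on C1 and C9 on C8.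

Which bonds break? C1-C7 breaks and C8-C9 breaks. The two methylene carbons leave as one molecule. No pair of atoms that stands apart in the reactant becomes bonded.

Which bonds change their order? C7-C9 rises to a double bond. The departing pair is ethene, `C=C`. In the six-membered ring that stays behind, C1-C11, C1-C5, C2-C8 and C8-C4 gain double-bond character. C11-C2 and C4-C5, drawn as double bonds in the reactant, become ring bonds of the arene.

What is new in the product? `CCC[c:2]1[cH:11][cH:1][c:5](C#N)[c:4](C#N)[cH:8]1` has a benzene ring in place of the bicycle. The former bridgeheads C1 and C8 are ring carbons now, each bearing one hydrogen, and the propyl group and the two neighbouring cyano groups stay on their carbons.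

Geometries from B3LYP-D3(BJ)/def2-SVP; on them electronic energies in the gas phase, barriers from the reactant at its lowest located minimum. At M06-2X/def2-TZVP this step's barrier is 34.1 kcal/mol, at ωB97M-V/def2-TZVP 37.2 kcal/mol: a move by +3.1 kcal/mol. Among the 112 steps of its class computed alike the median move is +3.2 kcal/mol; between +2.9 kcal/mol and +3.5 kcal/mol lie eight of ten: this step lies inside that span. In eight of ten or more of these steps the class's median, added to the barrier at M06-2X/def2-TZVP, gave the barrier at ωB97M-V/def2-TZVP to within 0.3 kcal/mol: on a next step of the class computed alike allow for that much. This step's own sum, 37.3 kcal/mol, misses its barrier at ωB97M-V/def2-TZVP by 0.1 kcal/mol: within the allowance; without the median added the miss is 3.1 kcal/mol; this step is one of the 112 steps counted.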